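`CC(C)(C)[C:5](=[O:8])[N-:1][N+:3]#[C:7]c1cc(F)cc(F)c1`

Let me pin down the variable before anything else. One position changes across this series: the group on C7. Nine groups are tried there: 3,5-difluorophenyl, 3-chlorophenyl, 4-fluorophenyl, 4-chlorophenyl, 4-bromophenyl, 3-cyanophenyl, 4-cyanophenyl, 3-fluorophenyl and 2-chlorophenyl. Each one is a benzene ring bonded to C7 through one ring carbon. That much is settled.

Now the reaction itself. I take the 3,5-difluorophenyl member as my drawing: `CC(C)(C)[C:5](=[O:8])[N-:1][N+:3]#[C:7]c1cc(F)cc(F)c1>>CC(C)(C)[c:5]1[o:8][c:7](-c2cc(F)cc(F)c2)[n:3][n:1]1`. I read the reactant `CC(C)(C)[C:5](=[O:8])[N-:1][N+:3]#[C:7]c1cc(F)cc(F)c1` along its chain, one atom at a time. C5 carries a tert-butyl group, the carbonyl oxygen O8, and N1. N1 bears a formal negative charge and is bonded to N3. N3 bears a formal positive charge and is triple-bonded to C7. C7 carries the benzene ring. The chain runs O8, C5, N1, N3, C7, and its two ends are O8 and C7.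

What has to change? One new bond forms: C7-O8. That bond closes the chain into a ring. The product `CC(C)(C)[c:5]1[n:1][n:3][c:7](-c2cc(F)cc(F)c2)[o:8]1` holds a five-membered ring of one oxygen, two nitrogens and two carbons. As drawn, nothing breaks. The bonds inside the chain do reorganise. C5-O8 drops to a single bond. N1-C5 rises to a double bond. C7-N3 is drawn triple in the reactant and lies in the ring in the product. Both formal charges are gone from the drawn product. All nine members share this bond change, and the tert-butyl group on C5 stays the same throughout.

Now the differences. The varied group sits directly on C7, one end of the new bond. The substituents themselves stand on the benzene ring, one step out from C7. I sort the members by place, counted from the ring carbon bonded to C7.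

The para place holds the 4-fluorophenyl, 4-chlorophenyl, 4-bromophenyl and 4-cyanophenyl members. The meta place holds the 3-fluorophenyl, 3-chlorophenyl and 3-cyanophenyl members. The 3,5-difluorophenyl member belongs here too, with a fluorine at both meta places. The ortho place has one occupant, the 2-chlorophenyl member, `CC(C)(C)[C:5](=[O:8])[N-:1][N+:3]#[C:7]c1ccccc1Cl`. Its chlorine stands on the ring carbon next to the one bonded to C7.

I can also sort by the kind of substituent. Seven members carry halogen and two carry a cyano group. Chlorine appears at all three places. Fluorine and the cyano group appear at two. Bromine appears at one.

That gives me my questions. How high is the climb to the saddle point in each member? What does the reaction energy do from member to member? How far apart are C7 and O8 at the saddle point? I take them one at a time.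

Barriers come first, and I fix the convention before any energy: the level is ωB97M-V/def2-TZVP//B3LYP-D3(BJ)/def2-SVP in the gas phase, the energies are given in electronic energy and a barrier is counted from the reactant at its lowest located minimum, unless something else is named. Setting the nine members side by side, in rising order of the barrier in electronic energy above the reactant at its lowest located minimum at ωB97M-V/def2-TZVP//B3LYP-D3(BJ)/def2-SVP in the gas phase: the 3,5-difluorophenyl member, 4.6 kcal/mol, and the 3-cyanophenyl member, 4.6 kcal/mol, and the 4-cyanophenyl member, 4.6 kcal/mol, and the 4-bromophenyl member, 4.8 kcal/mol, and the 4-chlorophenyl member, 4.8 kcal/mol, and the 3-chlorophenyl member, 4.9 kcal/mol, and the 3-fluorophenyl member, 4.9 kcal/mol, and the 4-fluorophenyl member, 4.9 kcal/mol, and the 2-chlorophenyl member, 5.2 kcal/mol, about the same. Across the nine I have a range of 0.6 kcal/mol between the lowest and the highest value of the barrier in electronic energy above the reactant at its lowest located minimum at ωB97M-V/def2-TZVP//B3LYP-D3(BJ)/def2-SVP in the gas phase in the series.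

The second quantity is the reaction energy. Chlorine gives me a walk around the ring, and I go place by place. At the para place I find a reaction energy for the 4-chlorophenyl member of -42.9 kcal/mol in electronic energy between the reactant and the product, each at its lowest located minimum at ωB97M-V/def2-TZVP//B3LYP-D3(BJ)/def2-SVP in the gas phase.

One step round, at the meta place, comes a reaction energy for the 3-chlorophenyl member of -43.2 kcal/mol in electronic energy between the reactant and the product, each at its lowest located minimum at ωB97M-V/def2-TZVP//B3LYP-D3(BJ)/def2-SVP in the gas phase.

At the ortho place the calculation has a reaction energy for the 2-chlorophenyl member of -39.7 kcal/mol in electronic energy between the reactant and the product, each at its lowest located minimum at ωB97M-V/def2-TZVP//B3LYP-D3(BJ)/def2-SVP in the gas phase.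

The cyano group offers a second walk, over two places. At the para place I read a reaction energy for the 4-cyanophenyl member of -43.8 kcal/mol in electronic energy between the reactant and the product, each at its lowest located minimum at ωB97M-V/def2-TZVP//B3LYP-D3(BJ)/def2-SVP in the gas phase.

At the meta place stands a reaction energy for the 3-cyanophenyl member of -44.1 kcal/mol in electronic energy between the reactant and the product, each at its lowest located minimum at ωB97M-V/def2-TZVP//B3LYP-D3(BJ)/def2-SVP in the gas phase.

The third quantity is a distance, the gap across which the ring has to close. I keep the sorting by place. At the para place, the three halogens give C7-O8 measuring 2.31 Å at the transition state of the 4-fluorophenyl member, C7-O8 measuring 2.31 Å at the transition state of the 4-chlorophenyl member and C7-O8 measuring 2.31 Å at the transition state of the 4-bromophenyl member. The para cyano group has C7-O8 measuring 2.31 Å at the transition state of the 4-cyanophenyl member, and the meta cyano group has C7-O8 measuring 2.30 Å at the transition state of the 3-cyanophenyl member. At the meta place, fluorine and chlorine give C7-O8 measuring 2.30 Å at the transition state of the 3-fluorophenyl member and C7-O8 measuring 2.31 Å at the transition state of the 3-chlorophenyl member. The two meta fluorines give C7-O8 measuring 2.33 Å at the transition state of the 3,5-difluorophenyl member, and the ortho chlorine gives C7-O8 measuring 2.27 Å at the transition state of the 2-chlorophenyl member.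

One question remains, and I fix its yardstick beforehand: bond orders are Wiberg bond orders in the IAO basis, at B3LYP-D3(BJ)/def2-SVP. Where on the path does the saddle point sit? The transition state is early in all nine members.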